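We begin with the ring of six reacting atoms at the saddle point of the step `C/[CH:1]=[CH:5]/[CH:6]=[CH2:2].O=C1C[C:7](=[CH2:9])C(=O)O1>>C[C@@H:1]1[CH:5]=[CH:6][CH2:2][CH2:9][C@:7]12CC(=O)OC2=O`: C1, C5, C6, C2, C9 and C7, in that sequence around the ring. As drawn, from left to right, this step is a Diels-Alder reaction. Let us read the left side slowly. In `[CH2:2]=[CH:6]/[CH:5]=[CH:1]/C` a methyl group sits on C1, and C1 and C2 are the two ends of the chain of four carbons. In `[CH2:9]=[C:7]1CC(=O)OC1=O` we have a ring of five atoms with two carbonyl groups; C7 belongs to that ring, and C9 is the methylene end doubly bonded to it.

Two bonds form, C2-C9 and C1-C7. C5-C1 drops to a single bond, and so does C2-C6. C9-C7 drops to a single bond as well, while C6-C5 rises to a double bond. On the right side, C7 stands in two rings. The saddle point we have in hand is the exo one, and it was optimised, like the minima on both sides, at B3LYP-D3(BJ)/def2-SVP. Every other level here is a single point on those geometries.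

So we put two questions on the board. How high is the barrier at the level of the geometries? And what do the other levels give for the barrier and for the reaction energy?

What follows is electronic energy at B3LYP-D3(BJ)/def2-SVP in the gas phase wherever nothing else is named, with each barrier counted from the separated molecules. For the climb to the saddle point, the calculation gives a barrier in electronic energy above the separated molecules at B3LYP-D3(BJ)/def2-SVP in the gas phase that comes to 7.3 kcal/mol. Between the two ends of the step stands a reaction energy of -44.3 kcal/mol in electronic energy between the separate, relaxed molecules of the two sides at B3LYP-D3(BJ)/def2-SVP in the gas phase.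

Now we keep the geometries and change the level. The next single points bring a barrier in electronic energy above the separated molecules at M06-2X/6-31G(d)//B3LYP-D3(BJ)/def2-SVP in the gas phase that comes to 10.4 kcal/mol. For the two ends of the step they bring a reaction energy of -50.7 kcal/mol in electronic energy between the separate, relaxed molecules of the two sides at M06-2X/6-31G(d)//B3LYP-D3(BJ)/def2-SVP in the gas phase. We write the shift beside it: in electronic energy in the gas phase, the change from B3LYP-D3(BJ)/def2-SVP to M06-2X/6-31G(d)//B3LYP-D3(BJ)/def2-SVP raises the barrier, counted from the separated molecules, by 3.1 kcal/mol.

Two levels remain, with one functional between them and two basis sets. We take the one with the split-valence name next, which brings a barrier in electronic energy above the separated molecules at ωB97X-D/6-311+G(d,p)//B3LYP-D3(BJ)/def2-SVP in the gas phase that comes to 12.8 kcal/mol. Its entry for the two ends is a reaction energy of -47.9 kcal/mol in electronic energy between the separate, relaxed molecules of the two sides at ωB97X-D/6-311+G(d,p)//B3LYP-D3(BJ)/def2-SVP in the gas phase. Once more we note the shift: in electronic energy in the gas phase, the change from B3LYP-D3(BJ)/def2-SVP to ωB97X-D/6-311+G(d,p)//B3LYP-D3(BJ)/def2-SVP raises the barrier, counted from the separated molecules, by 5.5 kcal/mol.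

The remaining level brings a barrier in electronic energy above the separated molecules at ωB97X-D/def2-TZVP//B3LYP-D3(BJ)/def2-SVP in the gas phase that comes to 14.9 kcal/mol. For the two ends we write down a reaction energy of -45.2 kcal/mol in electronic energy between the separate, relaxed molecules of the two sides at ωB97X-D/def2-TZVP//B3LYP-D3(BJ)/def2-SVP in the gas phase. The board closes with the shift for this level: in electronic energy in the gas phase, the change from B3LYP-D3(BJ)/def2-SVP to ωB97X-D/def2-TZVP//B3LYP-D3(BJ)/def2-SVP raises the barrier, counted from the separated molecules, by 7.6 kcal/mol.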